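`C=[C:2]=[C:4](C)C.C[CH2:3][C:8](=O)O`

Start with what sits on the atoms that react. In the allene, C4 carries two methyl groups, and C2 is the middle carbon, with a bare methylene end on its far side. In the acid, C3 is the methylene of the ethyl group, and it is bonded directly to C8, the carboxyl carbon, which holds the carbonyl oxygen and the hydroxyl group. The reaction as drawn is `C=[C:2]=[C:4](C)C.C[CH2:3][C:8](=O)O>>C=[C:2]([C:4](C)(C)[C:8](=O)O)[CH2:3]C`. Reading across the arrow, C3-C2 forms, C8-C4 forms, C3-C8 breaks, and C4-C2 drops to a single bond. The carbonyl and the hydroxyl group stay as they are in the drawing. C2, C3, C4 and C8 make a ring of four atoms at the transition state.

From the structures the forecaster judged C3-C8 to be a strong bond with no polar handle. It reasoned that a four-centred passage would be electronically disfavoured and would demand a very high barrier. It thought the middle carbon of the allene would be the readiest to take a new bond. It expected C3 to start bonding to C2 while still partly attached to C8, and it expected C8-C4 to catch up only once C3 had largely moved over. It argued that the strong bond would have to be well broken before the new bonds paid back the energy, so it concluded that the transition state would be late. It expected one continuous stage through one transition state, with no intermediate on the way.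

Now to the calculation. What follows is electronic energy at B3LYP-D3(BJ)/def2-SVP in the gas phase wherever nothing else is named, with each barrier counted from the complex of the two partners. The bond orders are of Wiberg's kind, in the IAO basis.

Where does the transition state lie? The transition state comes at 47% of the stretch of the path in which the bonds change. The atoms to watch there are C2, C3, C4 and C8. 47% into the stretch of the path in which the bonds change, the electronic energy at B3LYP-D3(BJ)/def2-SVP in the gas phase stands at 93.9 kcal/mol above the complex of the two partners; C3-C2 is 2.29 Å long (bond order 0.22), C8-C4 is 1.66 Å long (0.70), C3-C8 is 1.80 Å long (0.62).

How high is the climb? The calculation gives a 93.8 kcal/mol barrier in electronic energy above the complex of the two partners at ωB97M-V/def2-TZVP//B3LYP-D3(BJ)/def2-SVP in the gas phase. Beside it stands a 93.9 kcal/mol barrier in electronic energy above the complex of the two partners at B3LYP-D3(BJ)/def2-SVP in the gas phase. The blind forecast of 75.0 kcal/mol for the barrier in electronic energy above the complex of the two partners at B3LYP-D3(BJ)/def2-SVP in the gas phase came out 18.9 kcal/mol too low.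

As for the bonds at that point, the blind forecast that the transition state would be late does not hold: the three forming and breaking bonds have made 45% of their change in bond order at the transition state, on average: by that measure (under 40% early, over 60% late) it is central; where it lies on the way, in per cent of the stretch, is another measure. Where does C8-C4 stand beside the other two bonds? At the transition state, C3-C2 is less advanced than C8-C4, and at the transition state, C3-C8 is less advanced than C8-C4.

Do the bonds change together or one after the other? The blind forecast that C3-C2 would change before C8-C4 along the path does not hold: along the path C8-C4 changes before C3-C2. Along the path C8-C4 changes before C3-C8. C8-C4 reaches half of its change at 32% of the stretch of the path in which the bonds change, and C3-C2 reaches half of its change at 59% of that stretch. The blind forecast that the path would run in one stage holds: along the path the bonds change in one stage.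

Then take C3-C8 once more, with C3-C2 and C8-C4 beside it. 97% into the stretch of the path in which the bonds change, the electronic energy at B3LYP-D3(BJ)/def2-SVP in the gas phase stands at 26.7 kcal/mol above the complex of the two partners; C3-C2 is 1.86 Å long (bond order 0.89), C8-C4 is 1.52 Å long (0.92), C3-C8 is 2.32 Å long (0.04). The point at 97% of that stretch is not the path's end: its energy stands 50.4 kcal/mol above the minimum at the product end of the path. The step has a reaction energy of -23.7 kcal/mol in electronic energy between the minima at the two ends of the path at B3LYP-D3(BJ)/def2-SVP in the gas phase.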